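What does each of these two molecules bring to the reaction, and which atoms end up joined to which?

Start with the drawing and with the groups that sit on or next to the reacting atoms: `COC(=O)[C:8]#[N+:6][N-:7]C.c1cncc(C[C:4]#[CH:1])c1>>COC(=O)[c:8]1[n:6][n:7](C)[c:4](Cc2cccnc2)[cH:1]1`. The step drawn here, read from left to right, is a 1,3-dipolar cycloaddition of a nitrile imine to an alkyne.

The left-hand molecule is the nitrile imine, and its reacting atoms form a chain, C8, N6 and N7. C8 carries a methyl ester group, attached through the carbonyl carbon of the ester, and is triple-bonded to N6. N6 bears a formal positive charge. Its neighbour N7 bears a formal negative charge and a methyl group. The other molecule is the alkyne, with its triple bond between C1 and C4. C1 carries one hydrogen. C4 carries a methylene group, and the other end of that methylene group sits on a pyridine ring, at a carbon separated from the ring nitrogen by one further carbon.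

The right-hand side holds one molecule, a pyrazole, with a five-membered ring of three carbons and two adjacent nitrogens. Read round that ring, the atoms run C8, N6, N7, C4, C1. Two bonds are new. C8-C1 forms between the carbon with the ester group and the carbon with the hydrogen, and N7-C4 forms between the nitrogen with the methyl group and the carbon with the methylene group. No bond is gone outright. In a drawing of the ring with localised bonds, C8-N6 drops to a double bond, and C1-C4 drops to a double bond. The formal charges on N6 and N7 are absent from the product.

One set of geometries, optimised at B3LYP-D3(BJ)/def2-SVP, serves both levels; electronic energies in the gas phase are used throughout; by reaction energy is meant the difference between the separate, relaxed molecules of the two sides. For this step the calculation gives a reaction energy of -115.7 kcal/mol at B3LYP-D3(BJ)/def2-SVP and of -106.9 kcal/mol at B3LYP-D3(BJ)/def2-TZVP, a shift of +8.8 kcal/mol. Within the class, over 384 counted steps, the median shift is +8.7 kcal/mol and eight of ten fall between +7.9 kcal/mol and +10.2 kcal/mol; among those counted, this step lies inside that span. For a further step in this class, the class's rule gives its reaction energy at B3LYP-D3(BJ)/def2-TZVP as the one at B3LYP-D3(BJ)/def2-SVP plus 8.7 kcal/mol, give or take 1.5 kcal/mol (how far the span above reaches from its median); the margin is on the shift between the two levels alone, not on how accurate either level is. Worked on this step, -115.7 kcal/mol plus 8.7 kcal/mol makes -107.0 kcal/mol, against -106.9 kcal/mol at B3LYP-D3(BJ)/def2-TZVP; 0.1 kcal/mol apart, inside the margin.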